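Trust the drawing first, and nothing beyond it. In `CCC(=O)[C:3]#[N+:2][N-:1]C` a chain of three atoms carries the formal charges: C3 is triple-bonded to N2, N2 bears the positive charge, and N1 bears the negative one. Next to C3 stands a carbonyl group with an ethyl group on it, and on N1 sits a methyl group. The partner `[O:9]=[C:4]1CCC1` is a ketone built on a four-membered ring. Its carbonyl carbon is C4, and O9 is the oxygen doubly bonded to it. C4 carries only O9 and two ring carbons.

The whole change as drawn is `CCC(=O)[C:3]#[N+:2][N-:1]C.C1C[C:4](=[O:9])C1>>CCC(=O)[C:3]1=[N:2][N:1](C)[C:4]2(CCC2)[O:9]1`. The step drawn here, read from left to right, is a 1,3-dipolar cycloaddition of a nitrile imine to a carbonyl group.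

Now read the two sides against each other. Two bonds form, C3-O9 and N1-C4. O9-C4 drops to a single bond. C3-N2, triple on the left, is double on the right. In the drawn product a five-membered ring and a four-membered ring share one carbon, and the formal charges are gone.

The drawing stops at connectivity. Distances and energies have to come from the calculation. Bond orders are Wiberg bond orders in the IAO basis and charges are IAO charges. Unless something else is named, barriers are counted from the complex of the two partners and given in electronic energy, in the gas phase, at B3LYP-D3(BJ)/def2-SVP. Three things stay open, and none gets waved through: where the transition state lies, how high it stands, and how far the forming bonds have come there.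

Where on the path does the transition state lie? 43% of the stretch of the path in which the bonds change lies before the transition state. And what are C3-O9 and N1-C4 at that spot, in length and in bond order? 43% into the stretch of the path in which the bonds change, the electronic energy at B3LYP-D3(BJ)/def2-SVP in the gas phase stands at 12.7 kcal/mol above the complex of the two partners; C3-O9 is 2.06 Å long (bond order 0.25), N1-C4 is 2.16 Å long (0.30). How high is that saddle? The computed climb comes out as a barrier of 12.7 kcal/mol in electronic energy above the complex of the two partners at B3LYP-D3(BJ)/def2-SVP in the gas phase. Next to it stands a barrier of 14.9 kcal/mol in electronic energy above the complex of the two partners at ωB97M-V/def2-TZVP//B3LYP-D3(BJ)/def2-SVP in the gas phase. How far have the two forming bonds come there, in bond order? The two forming bonds have made 27% of their change in bond order at the transition state, on average: by that measure (under 40% early, over 60% late) it is early; where it lies on the way, in per cent of the stretch, is another measure. Along the path the bonds change in one stage.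

Past the saddle, do C3-O9 and N1-C4 carry real bond order yet? 75% into the stretch of the path in which the bonds change, the electronic energy at B3LYP-D3(BJ)/def2-SVP in the gas phase stands at 3.3 kcal/mol below the complex of the two partners; C3-O9 is 1.67 Å long (bond order 0.72), N1-C4 is 1.83 Å long (0.68). Are C3-O9 and N1-C4 true single bonds by the close of the stretch? 99% into that stretch the energy stands at -27.5 kcal/mol; C3-O9 is 1.44 Å long (bond order 0.95), N1-C4 is 1.56 Å long (0.91). From the point at 99% of that stretch the energy has 9.4 kcal/mol yet to fall to the minimum at the product end of the path. The calculation gives a reaction energy that comes to -36.9 kcal/mol in electronic energy between the minima at the two ends of the path at B3LYP-D3(BJ)/def2-SVP in the gas phase.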